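`[N-:3]=[N+:9]=[O:4].Fc1cccc([C:6]#[CH:2])c1`

O4-C6 and N3-C2 have to be made, and no bond is drawn as breaking: `[N-:3]=[N+:9]=[O:4].Fc1cccc([C:6]#[CH:2])c1>>Fc1cccc(-[c:6]2[o:4][n:9][n:3][cH:2]2)c1`. The left partner is a chain of three atoms, with O4 at one end, N3 with its formal negative charge at the other, and N9 with its formal positive charge in the middle. The right partner carries a carbon-carbon triple bond between C6 and C2. C6 bears the fluorinated benzene ring and C2 bears the hydrogen. Each end of the chain gets one new partner, and so does each carbon of the triple bond: O4 goes to the carbon with the benzene ring, and N3 goes to the carbon with the hydrogen. The drawn product holds a ring of five atoms, in which O4-N9, N9-N3 and C6-C2 stand as ring bonds beside the two new links. In that product N9 still sits between O4 and N3, C6 still bears the benzene ring and C2 still bears its hydrogen.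

As drawn, from left to right, this step is a 1,3-dipolar cycloaddition of nitrous oxide to an alkyne.

The path now has to be followed from the reactant end to the product end. For all that comes, the level is B3LYP-D3(BJ)/def2-SVP in the gas phase, the energies are given in electronic energy and a barrier is counted from the complex of the two partners, unless something else is named. Charges are IAO charges and bond orders are Wiberg bond orders in the IAO basis. The atoms to look at are O4 and C6, and N3 and C2, the pairs that the new bonds join. 2% of the way along the stretch of the path in which the bonds change, the electronic energy at B3LYP-D3(BJ)/def2-SVP in the gas phase lies 17.5 kcal/mol above the complex of the two partners; O4-C6 measures 2.46 Å (bond order 0.06), N3-C2 measures 2.35 Å (0.08).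

The top of the path is the next thing to settle. Where does the transition state lie? The transition state lies at 31% of the stretch of the path in which the bonds change.

How high does that point stand? The calculation gives a barrier that comes to 27.2 kcal/mol above the complex of the two partners, in electronic energy at B3LYP-D3(BJ)/def2-SVP in the gas phase. Beside it stands a barrier that comes to 31.5 kcal/mol above the complex of the two partners, in electronic energy at ωB97M-V/def2-TZVP//B3LYP-D3(BJ)/def2-SVP in the gas phase.

Is this transition state early or late? Early or late is judged here by the bond orders: on average the two forming bonds have come 26% of their way at the transition state (early under 40%, late over 60%), which makes it early; the place on the way, in per cent of the stretch, is a second measure.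

The path has a single stage. Within it, do the two new bonds change together or one after the other? Along the path N3-C2 changes before O4-C6. For the two bonds themselves, N3-C2 has made half of its change by 45% of the stretch of the path in which the bonds change, and O4-C6 has made half of its change by 60% of that stretch.

Then look again at O4-C6 and N3-C2. 77% of the way along the stretch of the path in which the bonds change, the electronic energy at B3LYP-D3(BJ)/def2-SVP in the gas phase lies 8.6 kcal/mol below the complex of the two partners; O4-C6 measures 1.74 Å (bond order 0.80), N3-C2 measures 1.47 Å (1.10). At 77% of that stretch the path is not yet at its end: the energy there lies 33.2 kcal/mol above the minimum at the product end of the path. The step as a whole has a -41.8 kcal/mol reaction energy between the minima at the two ends of the path, in electronic energy at B3LYP-D3(BJ)/def2-SVP in the gas phase.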